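Drawn as `O=C1[O:1][C@@:4]2([CH3:10])C[C@@H:7]12>>O=C1[O+:1]=[C-:4]C[C@@H:7]1[CH3:10]`, the first reaction forms one carbon-carbon bond and breaks two. C10-C7 forms, C10-C4 breaks and C4-C7 breaks. Alongside these changes, C4-O1 gains double-bond character, and the product as drawn carries a double bond there. Drawn as `CC1([CH3:11])C[NH:5][C:2]1=O>>C[C@@]1(C[NH2:5])[C:2](=O)[CH2:11]1`, the second reaction forms two bonds and breaks two. C11-C2 forms and N5-H11 forms, while C11-H11 breaks and N5-C2 breaks.

The reactant of the first reaction holds two rings that share one edge. In `O=C1[O:1][C@@:4]2([CH3:10])C[C@@H:7]12`, a three-membered carbocycle holds C4, C7 and an unlabelled methylene carbon, and a four-membered lactone ring holds C4, C7, O1 and the carbonyl carbon. The shared edge is the bond between C4 and C7. C4 has four neighbours: O1, the methyl carbon C10, the methylene carbon and C7. C7 has the carbonyl carbon, the methylene carbon, C4 and a hydrogen around it. The bonds to hydrogen in this molecule sit on C10, on the methylene carbon and on C7, and none of them stands among the bonds that change.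

The product, `O=C1[O+:1]=[C-:4]C[C@@H:7]1[CH3:10]`, has the methyl carbon C10 bound to C7 and no longer to C4. With the link between C4 and C7 gone, the three-membered ring and the four-membered ring give way to one five-membered ring, which runs from the carbonyl carbon through O1, C4 and the methylene carbon to C7. C7 again has four neighbours, with C10 in the place of C4. C4 is left with two neighbours, O1 and the methylene carbon, and bears no hydrogen. The drawing places a positive formal charge on O1 and a negative formal charge on C4. The carbonyl group stands between O1 and C7 on both sides of the arrow. The reactant as drawn specifies a configuration at C4 and at C7; the product specifies one at C7 alone.

The reactant of the second reaction is a four-membered lactam with one ring. In `CC1([CH3:11])C[NH:5][C:2]1=O`, the ring holds the carbonyl carbon C2, N5, an unlabelled methylene carbon and an unlabelled quaternary carbon, which is bonded to C2 and bears two methyl groups. C11 is the carbon of one of these methyl groups, and H11 is one of its hydrogens. The bonds to hydrogen sit on the two methyl groups, on the ring methylene carbon and on N5.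

The product, `C[C@@]1(C[NH2:5])[C:2](=O)[CH2:11]1`, holds the former H11 on N5 and C11 on C2. With N5 and C2 parted, the lactam ring is open, and a new three-membered ring of C2, C11 and the quaternary carbon stands in its place. C2 keeps its carbonyl oxygen, and the new ring is a cyclopropanone. C11, a methyl carbon at the start, is now a ring methylene carbon. N5 ends in an amino group on the old ring methylene carbon, which stays attached to the quaternary carbon. That carbon also keeps its other methyl group. An amide at the start has become a ketone and a primary amine at the end. The reactant as drawn specifies no configuration, whereas the product specifies one at the quaternary carbon, which now bears four different groups. No formal charge appears on either side.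

Where are the two alike? Each starts from a four-membered ring that holds a carbonyl carbon with a heteroatom beside it, each reactant has a methyl group on a ring carbon, and each product still has a carbonyl group. The drawings also part in several ways. The first reaction starts from two rings sharing an edge and ends with a five-membered ring, while the second starts from one ring and ends with a three-membered ring. O1 keeps both of its neighbours and stays in a ring. N5 exchanges C2 for H11 and leaves the ring. Formal charges stand in the product of the first reaction alone.

For the pair at hand, one or more of the bonds that form or break in the second reaction end at a hydrogen atom, in the first reaction none does; both start from one molecule and end as one; the two are paired because their electronic barriers lie within 5.0 kcal/mol, their heavy atoms within three, they share no molecule and are not of one class. Each barrier is counted from the minimum at the reactant end of the path; all stand at ωB97M-V/def2-TZVP on geometries from B3LYP-D3(BJ)/def2-SVP in the gas phase. Zero-point and thermal terms come from a frequency calculation at B3LYP-D3(BJ)/def2-SVP, at 298.15 K.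

The barrier of the first reaction, kind by kind, in kcal/mol: 87.0 (electronic energy), 84.8 (with zero-point energy), 84.8 (enthalpy), 84.9 (free energy, harmonic, 1 atm), 84.9 (free energy, low modes after Grimme, 1 M).

From electronic energy to free energy, the second reaction's barrier in kcal/mol reads 87.9 (electronic energy), 84.2 (zero-point energy added), 83.9 (enthalpy), 84.6 (free energy, harmonic, 1 atm), 84.6 (free energy, low modes after Grimme, 1 M).

From 1 atm to 1 M neither free-energy barrier moves: in each reaction one species becomes one saddle point. The low modes' treatment after Grimme moves the first reaction's barrier by about 0.0 and the second's by about -0.1 kcal/mol in the last step, apart from the standard state.

The two barriers lie within 1.0 kcal/mol of each other at both ends of the series, in electronic energy and in free energy (low modes after Grimme, 1 M). Zero-point energy gives +1.5, the step to enthalpy +0.3, the step to free energy -0.6 and the last step 0.0 kcal/mol to the first reaction's barrier less the second's: in sum +1.2 kcal/mol, from -0.9 kcal/mol in electronic energy to +0.3 kcal/mol in free energy (low modes after Grimme, 1 M); a plus raises the first reaction's barrier against the second's. The largest of the four parts is that of zero-point energy; in 74 of every 100 pairs of this kind (a hydrogen at the changing bonds in one reaction alone; both from one molecule to one) chosen as this one is, computed alike, in which one step leads at all, the same step leads; what zero-point energy gives, the step to free energy takes back in part. With zero-point energy the second reaction's barrier changes by -3.7 and the first reaction's by -2.2 kcal/mol: the lower step is the second reaction's.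

In the second reaction as drawn, C11-H11 sits on a methyl group of the lactam, on the ring carbon bonded to C2. As drawn, the first reaction starts with six bonds to hydrogen, the second with nine. The first reaction has six modes above 2,500 cm-1 in the reactant and six at the saddle point; the second has nine and eight; in both the first count equals the number of bonds to hydrogen atoms; C11-H11, the one bond to hydrogen that breaks in the second reaction, stands beside one such mode that is missing at its saddle point; the first reaction has no bond to hydrogen that breaks and keeps every such mode. Of the two zero-point steps the modes above 2,500 cm-1 give 0.0 in the first reaction and -4.5 kcal/mol in the second, the lower in the second reaction; all other modes together give -2.2 in the first and +0.8 kcal/mol in the second. The zero-point step is the lower where a hydrogen is among the atoms whose bonds form or break, as in 79 of 100 pairs of this kind; here every pair of the kind is counted, whichever step leads, and only the two zero-point steps are compared. In the second reaction one stretch of a bond to hydrogen, a mode above 2,500 cm-1, is there in the reactant and not at the saddle point: that of the bond that breaks; its zero-point energy comes off the barrier; the modes above 2,500 cm-1 put 4.5 kcal/mol between the two zero-point steps, and all other modes together close 3.0 kcal/mol of that gap again.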